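`C[N+:2](C)([C@@H:9](CCc1ccco1)[CH3:1])[O-:5]`

Three bonds are at stake in this reaction: H1-O5 has to be made, and H1-C1 and C9-N2 have to be broken, in `C[N+:2](C)([C@@H:9](CCc1ccco1)[CH3:1])[O-:5]>>c1coc(CC[CH:9]=[CH2:1])c1.C[N:2](C)[OH:5]`.

As drawn, from left to right, this step is a Cope elimination.

What stands on the left? The one molecule there, `[CH3:1][C@H:9](CCc1ccco1)[N+:2](C)(C)[O-:5]`, is a tertiary amine oxide. N2 bears a formal positive charge and O5 a formal negative charge. C9 is a secondary carbon: on it stand N2, the methyl carbon C1 and a two-carbon chain that ends in a furan ring.

What stands on the right? One product is `[CH2:1]=[CH:9]CCc1ccco1`, a furan ring carrying a four-carbon chain with a terminal alkene, whose two alkene carbons are C9 and C1. The other is `C[N:2](C)[OH:5]`, dimethylhydroxylamine, a neutral molecule in which N2 is an uncharged amine nitrogen and O5 carries the former H1 as a hydroxyl group.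

What becomes of the carbon pair? With H1-C1 and C9-N2 gone, C1-C9 rises to a double bond. C1 starts as a methyl group with three hydrogens, H1 among them, and ends as a methylene end with two.

What sits at C9? On the left it is a stereocentre bearing one hydrogen. On the right it keeps that hydrogen as an alkene carbon and is a stereocentre no longer.

For both reaction energies the reactant side's energy is taken off the product side's: a difference between the separate, relaxed molecules of the two sides; everything here is at B3LYP-D3(BJ)/def2-SVP in the gas phase, the geometries and harmonic frequencies too; the class is one in which one molecule becomes two; free energies are for ideal gases at 298.15 K, each species at 1 atm; the entropy term of a correction is minus that temperature times the change of entropy, so a loss of entropy gives it a plus sign.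

In electronic energy the reaction energy is 8.2 kcal/mol, in free energy -9.4 kcal/mol: this step's correction comes to -17.6 kcal/mol.

By itself the entropy term is -14.8 kcal/mol: each of the two products has translation and rotation of its own, where the one reactant had a single share; the remaining -2.8 kcal/mol of the correction comes from zero-point energy and thermal enthalpy.

Over 8,900 computed steps of every class in which one molecule becomes two (up to 27 non-hydrogen atoms), the corrections centre on a median of -15.2 kcal/mol, with four in five between -17.1 kcal/mol and -13.4 kcal/mol; for a similar step of a class not counted here the rule by the count of molecules says: take 15.2 kcal/mol off its electronic reaction energy; margin 1.9 kcal/mol. That margin comes from the steps counted, most of which lose a small molecule, and does not hold for every class: many steps that split a molecule take off about 18 kcal/mol.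

Among 86 counted steps of this class the median correction is -17.2 kcal/mol; -18.5 kcal/mol to -16.3 kcal/mol holds four in five; this step's own correction lies inside that range.

For a further step of the class: take 17.2 kcal/mol off its electronic reaction energy to obtain the one in free energy; margin 1.3 kcal/mol, and at least four in five of the counted corrections lie that near the median; both margins are on the correction between the two kinds of energy, neither on the level's own error.

For this step the count of molecules alone leads to -7.0 kcal/mol, the calculation to -9.4 kcal/mol: a gap of 2.4 kcal/mol, outside the count's margin of 1.9 kcal/mol.

By the class's rule the estimate is 8.2 kcal/mol less 17.2 kcal/mol, or -9.0 kcal/mol: a gap of 0.4 kcal/mol to the computed -9.4 kcal/mol, inside that rule's margin of 1.3 kcal/mol; of the two the class's rule lands nearer.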